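The bonds to be made and broken can be read from the labels of the reaction `CC(C)[C:7]#[N+:6][N-:9]/[CH:4]=[CH:3]/C>>CC(C)[C:7]1=[N:6][N:9]=[CH:4][C@H:3]1C`. Exactly one bond is drawn as new: C7-C3 forms. No bond is drawn as lost outright. Beside the new bond, the drawing shows multiple bonds changing places along the chain. C7-N6 goes from a triple to a double bond, C4-C3 drops to a single bond, and N9-C4 rises to a double bond. The formal charges on N6 and N9 are gone on the right, and the product is a five-membered ring bearing an isopropyl group and a methyl group. As drawn, from left to right, this step is a 1,5-electrocyclisation of an N-vinyl nitrile imine.

How high is the saddle point of this closure, and is that height one number or several? What does each kind of energy make of it, and from which minimum does the count start?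

Unless something else is named, barriers are counted from the reactant at its lowest located minimum and given in electronic energy, in the gas phase, at ωB97M-V/def2-TZVP//B3LYP-D3(BJ)/def2-SVP. On that footing, the ring closure carries a barrier of 13.7 kcal/mol in electronic energy above the reactant at its lowest located minimum at ωB97M-V/def2-TZVP//B3LYP-D3(BJ)/def2-SVP in the gas phase.

The bare electronic energy treats the nuclei as standing still. Zero-point energy is the vibrational energy that a molecule keeps even in its lowest quantum state. With that term included, the closure shows a barrier of 12.7 kcal/mol in electronic energy with zero-point energy above the reactant at its lowest located minimum at ωB97M-V/def2-TZVP//B3LYP-D3(BJ)/def2-SVP in the gas phase. The barrier, counted from the reactant at its lowest located minimum, moves by 1.0 kcal/mol when electronic energy with zero-point energy takes the place of electronic energy at B3LYP-D3(BJ)/def2-SVP in the gas phase: the two values count as about the same.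

What does the next kind of energy do? The thermal step to enthalpy brings a barrier of 12.1 kcal/mol in enthalpy above the reactant at its lowest located minimum at ωB97M-V/def2-TZVP//B3LYP-D3(BJ)/def2-SVP in the gas phase. The barrier, counted from the reactant at its lowest located minimum, falls by 1.6 kcal/mol when enthalpy takes the place of electronic energy at B3LYP-D3(BJ)/def2-SVP in the gas phase.

Free energy comes next, in its harmonic form, where the saddle point carries a barrier of 14.2 kcal/mol in free energy (harmonic, 1 atm) above the reactant at its lowest located minimum at ωB97M-V/def2-TZVP//B3LYP-D3(BJ)/def2-SVP in the gas phase. Treating the low modes after Grimme gives a barrier of 13.6 kcal/mol in free energy (low modes after Grimme, 1 atm) above the reactant at its lowest located minimum at ωB97M-V/def2-TZVP//B3LYP-D3(BJ)/def2-SVP in the gas phase.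

Does the standard state matter here? The harmonic free energy for the other standard state is a barrier of 14.2 kcal/mol in free energy (harmonic, 1 M) above the reactant at its lowest located minimum at ωB97M-V/def2-TZVP//B3LYP-D3(BJ)/def2-SVP in the gas phase. With the low modes after Grimme, the same standard state gives a barrier of 13.6 kcal/mol in free energy (low modes after Grimme, 1 M) above the reactant at its lowest located minimum at ωB97M-V/def2-TZVP//B3LYP-D3(BJ)/def2-SVP in the gas phase.

That leaves the starting point of the count. Only one molecule stands on the left of the reaction, so no complex of two partners enters. The path has a starting point of its own, and from there the saddle point carries a barrier of 13.7 kcal/mol in electronic energy above the minimum at the reactant end of the path at ωB97M-V/def2-TZVP//B3LYP-D3(BJ)/def2-SVP in the gas phase.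

Where does the step lead? The closure has a reaction energy of -35.1 kcal/mol in electronic energy between the minima at the two ends of the path at B3LYP-D3(BJ)/def2-SVP in the gas phase. It also has a reaction energy of -47.2 kcal/mol in electronic energy between the minima at the two ends of the path at ωB97M-V/def2-TZVP//B3LYP-D3(BJ)/def2-SVP in the gas phase.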